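Before trusting any barrier, look at what is drawn. In `Fc1ccc([C:4]#[N+:9][O-:5])cc1` the carbon C4 carries a ring of six carbons with a fluorine at the position opposite, and it is joined to N9, which bears a formal positive charge; N9 in turn holds O5, which bears the formal negative charge. In `C/[CH:1]=[CH:8]/Br` the two alkene carbons each carry one hydrogen; C1 has a methyl group, C8 has the bromine, and the two groups stand on opposite sides of the double bond.

The product `C[C@@H:1]1[C:4](c2ccc(F)cc2)=[N:9][O:5][C@H:8]1Br` tells which atoms meet. C4-C1 forms and O5-C8 forms, two new bonds, and they close a ring of five atoms in the drawn product. The carbon bearing the methyl group ends up joined to the carbon bearing the aryl ring, and the carbon bearing bromine ends up on oxygen. C4-N9 drops to a double bond and C1-C8 drops to a single bond, as the drawings show. At the saddle point the reacting atoms C1, C4, N9, O5 and C8 form a ring of five atoms.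

What has to be known next? How high is the barrier, and how does its value depend on the level chosen for the energy? What does each level give for the reaction energy? A convention comes before any answer: what follows is electronic energy at B3LYP-D3(BJ)/def2-SVP in the gas phase wherever nothing else is named, with each barrier counted from the separated molecules. The saddle point and the minima on both sides were optimised at that level, and every other level enters as a single point on those structures.

The geometry's own level yields an 11.0 kcal/mol barrier in electronic energy above the separated molecules at B3LYP-D3(BJ)/def2-SVP in the gas phase. What of the others, taken one by one? The next hybrid with the same basis set has an 11.4 kcal/mol barrier in electronic energy above the separated molecules at PBE0-D3(BJ)/def2-SVP//B3LYP-D3(BJ)/def2-SVP in the gas phase. The range-separated one comes out with a 15.3 kcal/mol barrier in electronic energy above the separated molecules at ωB97X-D/def2-SVP//B3LYP-D3(BJ)/def2-SVP in the gas phase. With the triple-zeta basis set the computed value is a 19.0 kcal/mol barrier in electronic energy above the separated molecules at M06-2X/def2-TZVP//B3LYP-D3(BJ)/def2-SVP in the gas phase.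

Now the energy from reactants to product, in the same order. The starting level finds a -45.7 kcal/mol reaction energy in electronic energy between the separate, relaxed molecules of the two sides at B3LYP-D3(BJ)/def2-SVP in the gas phase. Then comes a -51.4 kcal/mol reaction energy in electronic energy between the separate, relaxed molecules of the two sides at PBE0-D3(BJ)/def2-SVP//B3LYP-D3(BJ)/def2-SVP in the gas phase. After it stands a -51.0 kcal/mol reaction energy in electronic energy between the separate, relaxed molecules of the two sides at ωB97X-D/def2-SVP//B3LYP-D3(BJ)/def2-SVP in the gas phase. The fourth entry is a -48.0 kcal/mol reaction energy in electronic energy between the separate, relaxed molecules of the two sides at M06-2X/def2-TZVP//B3LYP-D3(BJ)/def2-SVP in the gas phase.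

How large is each shift of the barrier against the geometry's own level? Going from B3LYP-D3(BJ)/def2-SVP to PBE0-D3(BJ)/def2-SVP//B3LYP-D3(BJ)/def2-SVP, in electronic energy in the gas phase, moves the barrier, counted from the separated molecules, by 0.4 kcal/mol, which counts as about the same. Going from B3LYP-D3(BJ)/def2-SVP to ωB97X-D/def2-SVP//B3LYP-D3(BJ)/def2-SVP, in electronic energy in the gas phase, raises the barrier, counted from the separated molecules, by 4.3 kcal/mol. Going from B3LYP-D3(BJ)/def2-SVP to M06-2X/def2-TZVP//B3LYP-D3(BJ)/def2-SVP, in electronic energy in the gas phase, raises the barrier, counted from the separated molecules, by 8.0 kcal/mol.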